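Let us put the step on the board: `C/[CH:9]=[CH:7]\[CH:4]=[O:3].C[C:2](c1ccccc1)=[CH2:5]>>C[C@H:9]1[CH:7]=[CH:4][O:3][CH2:5][C@@:2]1(C)c1ccccc1`. Two bonds have to form: the new bond C9-C2 and the new bond O3-C5. In the drawing, C9-C7 drops to a single bond, C4-O3 drops to a single bond, C2-C5 drops to a single bond, and C7-C4 rises to a double bond. C9 carries a methyl group, and C2 carries a methyl group and a phenyl group. The product is a six-membered ring running through C9, C7, C4, O3, C5 and C2, with the oxygen as a ring member.

The step drawn here, read from left to right, is a hetero-Diels-Alder reaction of a heterodiene with an alkene.

We take the saddle point of this step and the minima on both sides as optimised at B3LYP-D3(BJ)/def2-SVP in the gas phase. At the saddle point the reacting atoms form a ring of six atoms, and its shape is endo, with methyl as the reference group. Every other level we meet is a single point on those geometries. What stands open? How high is the barrier at each level, what is the reaction energy at each, and how far does each barrier lie from the one at the geometry's own level?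

Now to the energies: energies are given in electronic energy at B3LYP-D3(BJ)/def2-SVP in the gas phase and a barrier is counted from the separated molecules, unless something else is named. For the climb to the saddle point the calculation gives a barrier of 25.7 kcal/mol in electronic energy above the separated molecules at B3LYP-D3(BJ)/def2-SVP in the gas phase. Across the whole step we read a reaction energy of -24.3 kcal/mol in electronic energy between the separate, relaxed molecules of the two sides at B3LYP-D3(BJ)/def2-SVP in the gas phase.

Next we change the basis set and keep the structures. The level to write up is B3LYP-D3(BJ)/6-31G(d). The saddle point now carries a barrier of 25.2 kcal/mol in electronic energy above the separated molecules at B3LYP-D3(BJ)/6-31G(d)//B3LYP-D3(BJ)/def2-SVP in the gas phase. For the whole step the board takes a reaction energy of -23.7 kcal/mol in electronic energy between the separate, relaxed molecules of the two sides at B3LYP-D3(BJ)/6-31G(d)//B3LYP-D3(BJ)/def2-SVP in the gas phase. Set against B3LYP-D3(BJ)/def2-SVP, B3LYP-D3(BJ)/6-31G(d)//B3LYP-D3(BJ)/def2-SVP moves the barrier, counted from the separated molecules, by 0.5 kcal/mol: the two values count as about the same; both barriers are in electronic energy in the gas phase.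

One name remains on our board, again a single point on the same structures. This single point yields a barrier of 37.3 kcal/mol in electronic energy above the separated molecules at B3LYP/6-31G(d)//B3LYP-D3(BJ)/def2-SVP in the gas phase. For the whole step it yields a reaction energy of -13.0 kcal/mol in electronic energy between the separate, relaxed molecules of the two sides at B3LYP/6-31G(d)//B3LYP-D3(BJ)/def2-SVP in the gas phase. Set against B3LYP-D3(BJ)/def2-SVP, B3LYP/6-31G(d)//B3LYP-D3(BJ)/def2-SVP raises the barrier, counted from the separated molecules, by 11.6 kcal/mol; both barriers are in electronic energy in the gas phase.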